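Reading this the way I read any scheme, I start with what sits on the reacting atoms: `[CH:4]#[N+:5][CH2-:3].O=[N+]([O-])/[CH:9]=[CH:6]/C(F)(F)F>>O=[N+]([O-])[C@H:9]1[CH:4]=[N:5][CH2:3][C@@H:6]1C(F)(F)F`. The step drawn here, read from left to right, is a 1,3-dipolar cycloaddition of a nitrile ylide to an alkene. The ylide on the left is a chain of three heavy atoms, C4, N5 and C3. C4 is the end carbon of a carbon-nitrogen triple bond and carries one hydrogen. N5 has the positive formal charge. C3 is a methylene end with the negative formal charge. The other partner is an alkene drawn trans. C9 carries a nitro group and one hydrogen, and C6 carries a trifluoromethyl group and one hydrogen. The product is a five-membered ring of four carbons and one nitrogen, in the order C9, C4, N5, C3, C6. Two bonds are new: C4-C9 forms between the hydrogen-bearing end of the ylide and the nitro carbon, and C3-C6 forms between the methylene end and the trifluoromethyl carbon. C9-C6 drops to a single bond. The triple bond of the ylide stands as a carbon-nitrogen double bond in the ring, and the formal charges on N5 and C3 are gone. C9 and C6 are stereocentres in the product, each drawn with a defined configuration. Reaction energies are differences between the separate, relaxed molecules of the two sides; both levels are run on one set of geometries, from B3LYP-D3(BJ)/def2-SVP; electronic energies in the gas phase are used throughout. The reaction energy of this step is -76.4 kcal/mol at B3LYP-D3(BJ)/def2-SVP, -82.2 kcal/mol at ωB97M-V/def2-TZVP, a shift of -5.8 kcal/mol. Among the 262 steps counted for this class, the median shift is -6.6 kcal/mol and eight of ten fall between -7.9 kcal/mol and -5.8 kcal/mol; among those counted, this step lies at the upper end of that span. Given a further step of the class, the reaction energy at ωB97M-V/def2-TZVP is estimated as the one at B3LYP-D3(BJ)/def2-SVP less 6.6 kcal/mol, usually to within 1.3 kcal/mol, that span's farthest reach from its median; such a margin covers the move from one level to the other and says nothing of the error left at the second. Applied to this step, the rule turns -76.4 kcal/mol into -83.0 kcal/mol (less 6.6 kcal/mol); the calculation at ωB97M-V/def2-TZVP has -82.2 kcal/mol; the difference, 0.8 kcal/mol, is inside the margin.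

How often such an estimate holds was counted on some computed cases of the class; for further cases it may hold less often.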